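`Nc1nc(N2CC[CH:3]([N:10]3[C@@H:5]([CH2:4]c4ccc(Cl)cc4)[CH2:6][N:8]([CH2:7]c4ccc(Cl)cc4)[C@@H:1]([CH3:11])[CH2:9]3)[CH2:2]C2)n[nH]1`

A triazole ring bearing an amino group is joined through one of its carbons to the nitrogen of a piperidine ring, and the piperidine carbon C3 is bonded to N10 of a piperazine ring: `Nc1nc(N2CC[CH:3]([N:10]3[C@@H:5]([CH2:4]c4ccc(Cl)cc4)[CH2:6][N:8]([CH2:7]c4ccc(Cl)cc4)[C@@H:1]([CH3:11])[CH2:9]3)[CH2:2]C2)n[nH]1`. The source is the neural network potential OrbMol v2. The piperazine runs C1-C9-N10-C5-C6-N8 and closes back to C1. What happens here is a piperazine ring leaving its chair. Its substituents sit as follows: C1 holds the methyl carbon C11, N10 holds the piperidine through C3, and C5 and N8 each hold a chlorobenzyl group, through C4 and C7. Which way does each of these groups point in the chair? Which form does the ring reach? Does the bond to the piperidine take part? How does the geometry at N8 respond, and what does the step cost?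

C11 on C1 is equatorial, C3 on N10 is equatorial, C4 on C5 is axial and C7 on N8 is equatorial in the starting chair. The two minima are a chair and a boat-like form. N10-C3 turns as well on the way. The total of the bond angles around N8 moves from about 335° through 343° at the top to about 340°. Barriers start at the first minimum and are given as gas-phase electronic energy. The ring crosses an 11.9 kcal/mol barrier. Only one starting conformer was followed. The step ends 11.4 kcal/mol above its start. The step stops short of the other chair, which was not computed. The boat-like form faces 0.5 kcal/mol for the reverse step. The potential imitates ωB97M-V/def2-TZVPD.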